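Bonds to make and break in `CO[C:10]1=[CH:4][C@@H:2]2[C:6](=O)[O:9][C@H:5]1[C:7](C)=[C:3]2OC>>CO[c:10]1[cH:4][cH:2][c:3](OC)[c:7](C)[cH:5]1.O=[C:6]=[O:9]`: two break, C2-C6 and C5-O9, and none forms between atoms that start unconnected. One molecule goes in, `COC1=C[C@@H]2C(=O)O[C@H]1C(C)=C2OC`, and two come out, `COc1ccc(OC)c(C)c1` and `O=C=O`.

As drawn, from left to right, this step is a retro-Diels-Alder loss of carbon dioxide from the bicyclic adduct of a 2-pyrone and an alkyne.

Now the reactant, atom by atom. Its six-membered carbocycle runs C2, C4, C10, C5, C7, C3 and back to C2. C2 and C5 are the bridgeheads, each with one hydrogen, and a two-atom lactone bridge joins them: C2 is bonded to the carbonyl carbon C6, C6 to the ring oxygen O9, and O9 to C5. C6 also carries its carbonyl oxygen. The other two links between the bridgeheads each hold a drawn double bond, C4-C10 on one side and C3-C7 on the other.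

Next, what sits on and beside the reacting atoms. C10 carries a methoxy group, C3 carries the second methoxy group, C7 carries a methyl group, and C4 carries one hydrogen. So C2 has the methoxy-bearing C3 as a neighbour, along with C4 and C6. C5 stands between the methyl-bearing C7 and the methoxy-bearing C10, with O9 as its third neighbour among the heavy atoms.

With C2-C6 and C5-O9 broken, the bridge leaves as carbon dioxide: C6 is its carbon, O9 and the carbonyl oxygen are its two oxygens, and O9-C6 rises to a double bond. The six carbocycle atoms stay in their ring, which becomes the benzene ring of the product. C2-C4, C2-C3, C10-C5 and C5-C7, drawn single in the reactant, gain double-bond character. C4-C10 and C3-C7, drawn double there, become bonds of the same benzene ring. C2 and C5 end as ring carbons with one hydrogen each, and the two stereocentres of the reactant are gone. The groups stay on their atoms: in the product the methoxy groups on C3 and C10 stand para to each other, and the methyl group on C7 stands between C3 and C5.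

How far a bond has come means the share that it has made of its change in Wiberg bond order between the path's two ends; energies are electronic, at B3LYP-D3(BJ)/def2-SVP, in the gas phase, counted from the minimum at the reactant end of the path. The barrier comes to 12.6 kcal/mol, the reaction energy to -51.3 kcal/mol. At the saddle point C2-C6 measures 1.67 Å (bond order 0.74) and C5-O9 measures 1.94 Å (bond order 0.44). 35%: so far, on the mean, the two breaking bonds have come at the saddle point; over 372 steps of the class, computed alike, the median is 39%, and the middle eight tenths run from 36% to 41%: this step lies at the lower edge of that span, within a point of its end. Halved at the median of their reaction energies, -53.4 kcal/mol, these steps show a median of 39% at the saddle points of the more downhill half and of 39% in the other half: within a point of each other: in this class the two halves do not part; this step is of the less downhill half. From class to class: of the 167 classes computed alike, the third whose median reaction energies are the most downhill (-107.9 kcal/mol to -35.0 kcal/mol) has its classes' saddle points at a median of 26%, the middle third 39%, the third at the uphill end (-7.8 kcal/mol to +38.4 kcal/mol) 51%; this step's class, at -53.4 kcal/mol, is of the first third; for related steps textbooks know this direction, the more downhill the earlier the saddle point, as the Hammond postulate. In 0 of every 100 steps of this step's class the bond that stands in C2-C6's place is further along at the saddle point than the one in C5-O9's, in 83 the other way round; in 17 the two are level or no call can be made; in this step C5-O9 is the further along. A next step of this step's class has 3 points to allow for around the class's median: eight of ten or more of its steps keep within that.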